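I start with what the forecaster could see. It had the two drawn structures, the list of bonds that change, the level and the medium. It had no energy, no length and no bond order from the calculation.

The structures first. The reactant is `C/[CH:4]=[C:3](\N)[NH:8][C:7](=O)O`. The product is `[H]/[N:8]=[C:3](\N)[C@@H:4](C)[C:7](=O)O`. C7 is the carbon of the carboxyl group. In the reactant it hangs on N8. In the product it hangs on C4, the carbon that carries the methyl group. C3 stands between C4 and N8 and bears a free amino group. I commit to the bookkeeping. C7-C4 forms. N8-C7 breaks. C3-C4 drops to a single bond. N8-C3 rises to a double bond. The reacting atoms C4, C3, N8 and C7 form a ring of four atoms at the transition state.

Now the forecast, retold. The forecaster pictured the carboxyl carbon sliding from nitrogen to carbon in a single event. It reasoned that the two nitrogen atoms on C3 should push electrons toward C4, so that C4 should attack C7 readily. It thought that N8 could leave tolerably, since the electrons it keeps should be spread over the new amidine unit. The forecaster judged that the small ring would be costly all the same. It expected these two influences to offset each other in part, and that balance led to its guess for the barrier. For the geometry, the forecaster expected a new bond partly made and an old bond stretched beyond its resting length. The forecaster assumed that reactant and product would lie close in energy, so it guessed a central transition state. It expected the breaking bond to be the shorter of the two there.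

Now I move to the calculation. I take the geometry before anything else. How does the new bond look at the saddle point? The optimised structure has a C7-C4 distance of 1.98 Å at the transition state, and at the end of the journey stands a C7-C4 distance of 1.55 Å at the product end of the path. The blind forecast of 2.05 Å for C7-C4 at the transition state was 0.07 Å too long, which counts as a hit.

Next, the old bond. It begins with an N8-C7 distance of 1.40 Å at the reactant end of the path, and the saddle point shows an N8-C7 distance of 1.59 Å at the transition state. For this bond, the forecast of 1.85 Å for N8-C7 was 0.26 Å too long.

Lengths are done. How far has the bonding itself changed? I need a convention here: bond orders are Wiberg bond orders in the IAO basis and charges are IAO charges, at B3LYP-D3(BJ)/def2-SVP. In these terms I find C7-C4 with a bond order of 0.48 at the transition state and N8-C7 with a bond order of 0.72. The two bonds of the backbone come next, with N8-C3 with a bond order of 1.43 and C3-C4 with a bond order of 1.13. As progress, C7-C4 has covered 52% of the way to its product bond order, and N8-C7 has covered 34% of the way to its product bond order. The two forming and breaking bonds have made 43% of their change in bond order on average. On the place of the saddle point along the path, the blind forecast that the transition state would be central holds: the transition state is central.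

I also check the course of the path: the path runs in one stage.

The energy remains. One convention before it: unless something else is named, an energy here is an electronic energy at ωB97M-V/def2-TZVP on geometries from B3LYP-D3(BJ)/def2-SVP in the gas phase, and a barrier is counted from the minimum at the reactant end of the path. Across the whole step the calculation gives a reaction energy in electronic energy between the minima at the two ends of the path at ωB97M-V/def2-TZVP//B3LYP-D3(BJ)/def2-SVP in the gas phase that comes to -8.4 kcal/mol. At this level the product lies further below the reactant than the forecaster assumed when it put the two close in energy. The climb to the four-atom ring comes out as a barrier of 50.4 kcal/mol in electronic energy above the minimum at the reactant end of the path at ωB97M-V/def2-TZVP//B3LYP-D3(BJ)/def2-SVP in the gas phase. The blind forecast of 33.0 kcal/mol for the barrier in electronic energy above the minimum at the reactant end of the path at ωB97M-V/def2-TZVP//B3LYP-D3(BJ)/def2-SVP in the gas phase was 17.4 kcal/mol too low.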